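Start with what hangs on the reacting atoms. In `Clc1ccccc1[C:4]#[N+:6][O-:8]` the carbon C4 carries the ring with the chlorine next to the point of attachment, and it is drawn triply bonded to N6, which bears the formal positive charge; O8 at the end bears the negative one. In `C[C:7](F)=[CH2:9]` the carbon C7 carries both a methyl group and a fluorine, while C9 is a plain methylene end. The product `C[C@@:7]1(F)[C:4](c2ccccc2Cl)=[N:6][O:8][CH2:9]1` is a ring of five atoms in which C7, still holding its methyl group and its fluorine, sits next to C4, and the methylene carbon C9 sits next to O8.

From the drawings, two bonds form: C4-C7 closes between the two substituted carbons, and O8-C9 closes between the oxygen and the methylene end. C4-N6 drops to a double bond and C7-C9 drops to a single bond. The five reacting atoms C4, N6, O8, C9 and C7 make up the ring at the transition state.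

What is open? How high is the barrier? Where on the path does the transition state lie? Do the bond changes come in one go or in separate phases? And where do the two new bonds stand at chosen points on the way?

Two conventions are needed to read what comes next. For the energies, unless something else is named, an energy here is an electronic energy at B3LYP-D3(BJ)/def2-SVP in the gas phase, and a barrier is counted from the complex of the two partners. For the bonds, the bond orders are of Wiberg's kind, in the IAO basis and the charges are IAO charges.

Now walk from the reactant end. The thing to look at is the pair of gaps, one between the aryl-bearing carbon and the fluorinated carbon, the other between the oxygen and the methylene end. In the calculation, at 24% of the stretch of the path in which the bonds change the electronic energy at B3LYP-D3(BJ)/def2-SVP in the gas phase is 19.8 kcal/mol above the complex of the two partners, with C4-C7 at 2.29 Å (bond order 0.19), O8-C9 at 2.33 Å (0.17).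

Where is the top? According to the computed path, the transition state lies at 35% of the stretch of the path in which the bonds change. As a verdict on its character, judged by how far the bond changes have come, the transition state is early. The climb to that point is a barrier in electronic energy above the complex of the two partners at B3LYP-D3(BJ)/def2-SVP in the gas phase that comes to 21.1 kcal/mol. A single-point energy on the same geometry returns a barrier in electronic energy above the complex of the two partners at ωB97M-V/def2-TZVP//B3LYP-D3(BJ)/def2-SVP in the gas phase that comes to 23.6 kcal/mol.

Next comes the question of how the changes are spread over the path. On this the result is plain: along the path the bonds change in one stage. For each new bond there is also a marker of its own progress. For the carbon-carbon bond, C4-C7 reaches half of its change at 47% of the stretch of the path in which the bonds change. For the bond to oxygen, O8-C9 reaches half of its change at 52% of that stretch.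

The last place to stop is on the product side of the top, close to those two markers. Look again at the same two gaps and at the energy that goes with them. There, at 51% of the stretch of the path in which the bonds change the electronic energy at B3LYP-D3(BJ)/def2-SVP in the gas phase is 17.6 kcal/mol above the complex of the two partners, with C4-C7 at 1.99 Å (bond order 0.53), O8-C9 at 2.10 Å (0.46).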